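`C/[CH:6]=[CH:2]/[CH:1]=[CH:8]\[CH:5]=[CH:9]/[CH2:11]C(F)(F)F`

How high is the barrier of the step below, and how does that number depend on the kind of energy and on the starting point of the count?

C11 is a saturated carbon that bears H11 and the trifluoromethyl group and is joined to the alkene carbon C9. C6 is an alkene carbon that bears the methyl group and is double-bonded to C2. The reaction as drawn is `C/[CH:6]=[CH:2]/[CH:1]=[CH:8]\[CH:5]=[CH:9]/[CH2:11]C(F)(F)F>>C[CH2:6]\[CH:2]=[CH:1]/[CH:8]=[CH:5]\[CH:9]=[CH:11]/C(F)(F)F`. The step drawn here, read from left to right, is a [1,7]-sigmatropic hydrogen shift. The H11-C11 bond breaks and the H11-C6 bond forms. C2-C6, C8-C1 and C9-C5 drop to single bonds. C11-C9, C5-C8 and C1-C2 rise to double bonds.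

The forecaster pictured the chain coiled into a helix with the hydrogen passing between C6 and C11. The forecaster judged that this coiling would cost some conjugation. The forecaster reasoned that the trifluoromethyl group would weaken the bond being broken and lower the barrier a little, but the premise of a weaker bond is probably mistaken, as such a group tends to make a neighbouring C-H bond more acidic without weakening it. For the energy of the step, the forecaster thought that the trifluoromethyl group would sit only moderately well on an alkene carbon. The methyl group was thought to lose a small stabilising interaction with the pi system. The forecaster concluded that these two effects would nearly cancel and leave the step slightly uphill.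

Unless something else is named, an energy here is an electronic energy at ωB97M-V/def2-TZVP on geometries from B3LYP-D3(BJ)/def2-SVP in the gas phase, and a barrier is counted from the reactant at its lowest located minimum. The calculation gives a barrier of 36.0 kcal/mol in electronic energy above the reactant at its lowest located minimum at ωB97M-V/def2-TZVP//B3LYP-D3(BJ)/def2-SVP in the gas phase. The blind forecast of 26.0 kcal/mol for the barrier in electronic energy above the reactant at its lowest located minimum at ωB97M-V/def2-TZVP//B3LYP-D3(BJ)/def2-SVP in the gas phase came out 10.0 kcal/mol too low.

The kind of energy comes next. With zero-point energy the step has a barrier of 33.3 kcal/mol in electronic energy with zero-point energy above the reactant at its lowest located minimum at ωB97M-V/def2-TZVP//B3LYP-D3(BJ)/def2-SVP in the gas phase. Enthalpy brings a barrier of 32.4 kcal/mol in enthalpy above the reactant at its lowest located minimum at ωB97M-V/def2-TZVP//B3LYP-D3(BJ)/def2-SVP in the gas phase. The harmonic treatment of free energy brings a barrier of 35.6 kcal/mol in free energy (harmonic, 1 atm) above the reactant at its lowest located minimum at ωB97M-V/def2-TZVP//B3LYP-D3(BJ)/def2-SVP in the gas phase. At the molar standard state the step shows a barrier of 35.6 kcal/mol in free energy (harmonic, 1 M) above the reactant at its lowest located minimum at ωB97M-V/def2-TZVP//B3LYP-D3(BJ)/def2-SVP in the gas phase.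

The treatment of low modes after Grimme gives each vibration an entropy between that of a harmonic oscillator and that of a free rotor, the closer to the rotor the softer the vibration, and it keeps zero-point energy and enthalpy harmonic. Under that treatment the step has a barrier of 34.7 kcal/mol in free energy (low modes after Grimme, 1 atm) above the reactant at its lowest located minimum at ωB97M-V/def2-TZVP//B3LYP-D3(BJ)/def2-SVP in the gas phase. At the molar standard state the same treatment brings a barrier of 34.7 kcal/mol in free energy (low modes after Grimme, 1 M) above the reactant at its lowest located minimum at ωB97M-V/def2-TZVP//B3LYP-D3(BJ)/def2-SVP in the gas phase.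

So far the count has started from the lowest minimum of the reactant. The minimum at the reactant end of the path is a starting point of its own, and from it the calculation finds a barrier of 31.3 kcal/mol in electronic energy above the minimum at the reactant end of the path at ωB97M-V/def2-TZVP//B3LYP-D3(BJ)/def2-SVP in the gas phase.

What remains is where the step leads. The step has a reaction energy of 7.0 kcal/mol in electronic energy between the minima at the two ends of the path at ωB97M-V/def2-TZVP//B3LYP-D3(BJ)/def2-SVP in the gas phase. The same path has a reaction energy of 6.4 kcal/mol in electronic energy between the minima at the two ends of the path at B3LYP-D3(BJ)/def2-SVP in the gas phase. The two sides have a reaction energy of 5.7 kcal/mol in electronic energy between the separate, relaxed molecules of the two sides at ωB97M-V/def2-TZVP//B3LYP-D3(BJ)/def2-SVP in the gas phase. The blind forecast of 1.0 kcal/mol for the reaction energy in electronic energy between the separate, relaxed molecules of the two sides at ωB97M-V/def2-TZVP//B3LYP-D3(BJ)/def2-SVP in the gas phase came out 4.7 kcal/mol too low.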